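In `C[N:3](C)[C:2]1(C)[O:7][CH:8]1O>>C[N:3](C)[CH:8](O)[C:2](C)=[O:7]`, the bond C8-N3 has to be made, and the bonds C8-O7 and N3-C2 have to be broken. In this step a carbon-nitrogen bond forms, a carbon-nitrogen bond breaks, a carbon-oxygen bond breaks and a carbon-oxygen single bond becomes a double bond; the steps of its class, steps that start from one molecule, taken from two public data sets and computed anew, all share this pattern of bonds between the same elements. In the steps of one class the same bonds change and the same ones share an atom; the members have at most 10 non-hydrogen atoms. The reactant is a neutral epoxide, and its three-membered ring is made up of C2, O7 and C8. Of the four reacting atoms, three stand in that ring, while N3 lies outside it, attached to C2. C2 carries a methyl group and the dimethylamino group, whose nitrogen is N3, so this ring carbon is bonded to both oxygen and nitrogen. N3 has three bonds to carbon: two to its methyl groups and one to C2. C8 carries a hydroxyl group and one hydrogen, so this ring carbon is bonded to two oxygens, O7 and the hydroxyl oxygen. In the product, a neutral isomer of the reactant, the ring is gone and C2-O7 rises to a double bond. C2 is now a ketone carbon bearing the methyl group, and O7 is its carbonyl oxygen. C8 now bears N3, the hydroxyl group and its hydrogen, which makes it a hemiaminal carbon. Barriers from the minimum at the reactant end of the path, in electronic energy, in the gas phase, on geometries optimised at B3LYP-D3(BJ)/def2-SVP. At B3LYP/def2-SVP this step's barrier is 38.9 kcal/mol, at B3LYP-D3(BJ)/def2-SVP 37.9 kcal/mol: a move by -1.0 kcal/mol. Of its class 128 steps are computed alike: for them that move has a median of -0.9 kcal/mol, and eight of ten lie between -2.0 kcal/mol and -0.4 kcal/mol: this step lies inside that span. The class's median move, -0.9 kcal/mol, is smaller than the allowance, so it is the allowance that counts; the barrier at B3LYP-D3(BJ)/def2-SVP of a next step computed alike is estimated by its barrier at B3LYP/def2-SVP with the class's median added, give or take 1.1 kcal/mol: eight of ten or more of the counted steps lay inside. This step itself: 38.9 kcal/mol at B3LYP/def2-SVP against 37.9 kcal/mol at B3LYP-D3(BJ)/def2-SVP, 1.0 kcal/mol apart; with the median added 38.0 kcal/mol, 0.1 kcal/mol apart: within the allowance. This step is one of the 128 steps counted.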